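`N#CC[N:7]=[N+:3]=[N-:8].CO/[CH:2]=[CH:5]\C`

The ring of atoms in which the bonds change has five members at the transition state: N7, N3 and N8 from the azide, C2 and C5 from the alkene, in the reaction `N#CC[N:7]=[N+:3]=[N-:8].CO/[CH:2]=[CH:5]\C>>CO[C@H:2]1[N:7](CC#N)[N:3]=[N:8][C@H:5]1C`.

Left of the arrow stands cyanomethyl azide, a chain of three nitrogens hung on a methylene group that carries the cyano group. N7 is the nitrogen bonded to that methylene, N3 is the middle nitrogen with the formal plus charge, and N8 is the end nitrogen with the formal minus charge. The other partner is an enol ether: C2 carries the methoxy group and one hydrogen, C5 carries the methyl group and one hydrogen, and the two groups stand cis across the double bond as drawn.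

Right of the arrow the two molecules have become one, a five-membered ring. Going round it, C2 is bonded to N7, N7 to N3, N3 to N8, N8 to C5, and C5 to C2. The drawing fixes the pairing: the substituted nitrogen N7 goes to the carbon with the methoxy group, and the end nitrogen N8 goes to the carbon with the methyl group. N7-C2 forms and N8-C5 forms, so two new bonds close the ring. C2-C5 drops to a single bond, and N7-N3 drops to a single bond. N3-N8 is drawn as a double bond on both sides of the arrow, and the formal charges on N3 and N8 are gone in the product. The cyanomethyl group stays on N7, the methoxy group on C2 and the methyl group on C5. C2 and C5 are drawn as stereocentres in the product, each still bearing its hydrogen. All of this is a single step, with one saddle point between the two partners and the ring.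

Energies are electronic, at B3LYP-D3(BJ)/def2-SVP; the barrier is counted from the complex of the two partners; each number in a solvent rests on single points at the gas-phase geometries and is set against the gas phase; 0.5 kcal/mol or less counts as about the same.

The calculation gives this ring closure a barrier of 17.4 kcal/mol in the gas phase.

The conductor-like model lowers the barrier by 0.3 kcal/mol in acetonitrile and lowers it by 0.1 kcal/mol in toluene: both count as about the same as in the gas phase.

SMD lowers the barrier by 1.2 kcal/mol in acetonitrile and lowers it by 1.3 kcal/mol in toluene.

Between the conductor-like model and SMD the barrier differs most for toluene: by 1.2 kcal/mol, SMD's being the lower.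

By charge is meant the IAO charge.

The labelled atoms are N7, N3 and N8 of the azide and C2 and C5 of the enol ether: N7-C2 and N8-C5 form, N7-N3 and C2-C5 drop to single bonds, and N3-N8 is the remaining bond among them, drawn double on both sides.

The labelled atoms bear 0.16 e less charge, whatever its sign, at the transition state than at the reactant end of the path.

In every 100 steps computed alike whose labelled atoms bear over 0.10 e less charge, signs aside, at the transition state, acetonitrile in the conductor-like model lowers the barrier in 31, raises it in 33 and leaves it about the same in 36: this step belongs to the 36 with about the same barrier; in SMD acetonitrile lowers this step's barrier.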